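Two bonds are at stake in `O=Cc1ccc[c:6]([N+:5]#[C-:2])c1>>O=Cc1ccc[c:6]([C:2]#[N:5])c1`: C6-C2 forms and C6-N5 breaks. What do you have on the left? The reactant `[C-]#[N+]c1cccc(C=O)c1` is a benzene ring with two groups on it, an aldehyde group and an isocyano group, and one ring carbon stands between the two carbons that bear them.

Now read the isocyano group atom by atom. C6 is the ring carbon that bears it, N5 is the nitrogen bonded to C6, and C2 is the terminal carbon, bonded to N5 alone. As drawn, N5 carries a formal plus charge and C2 a formal minus charge. And on the right? The product `[N:5]#[C:2][c:6]1cccc(C=O)c1` has the same ring and the same aldehyde group, but the group on C6 is now a cyano group: C2 is bonded to C6, N5 is the terminal atom, and neither carries a formal charge.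

Count neighbours and you see what the step asks for. C6 has three neighbours on each side, two ring carbons and one atom of the group, and that third neighbour changes from N5 to C2. N5 starts with two neighbours, C6 and C2, and ends with one. C2 starts with one neighbour and ends with two.

What stays as it was? A triple bond joins C2 and N5 in both drawings, and the aldehyde group keeps its place on the ring. The two structures hold the same atoms, so nothing enters and nothing leaves: you are looking at one molecule turning into its isomer, with the two atoms of the group changing ends. How high is the pass between these two structures?

No structure was relaxed in a solvent: each number there rests on single points at the gas-phase geometries and is set against the gas phase; energies are electronic, at B3LYP-D3(BJ)/def2-SVP, the barrier counted from the minimum at the reactant end of the path; 0.5 kcal/mol or less counts as about the same. The calculation gives this step a barrier of 42.2 kcal/mol in the gas phase. For acetonitrile, the conductor-like model raises the barrier by 0.5 kcal/mol; SMD lowers it by 0.3 kcal/mol: both count as about the same as in the gas phase. For toluene, the conductor-like model raises the barrier by 0.3 kcal/mol; SMD lowers it by 0.2 kcal/mol: both count as about the same as in the gas phase. Acetonitrile and toluene leave the barrier about where the other does, 0.2 kcal/mol apart, both in the conductor-like model. The charges are IAO charges. The labelled atoms are C6, the ring carbon that bears the group, N5, the nitrogen of the group, and C2, its terminal carbon in the reactant; at these atoms C6-C2 forms and C6-N5 breaks. The labelled atoms bear about as much charge, whatever its sign, at the transition state as at the reactant end of the path. Take 100 steps computed alike whose labelled atoms bear about as much charge, signs aside, at the transition state: acetonitrile in the conductor-like model lowers the barrier in 51 of them, leaves it about the same in 33 and raises it in 16; this step is among the 33 with about the same barrier; in SMD acetonitrile leaves this step's barrier about the same.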